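The bonds to be made and broken stand between the labelled atoms of the reaction as drawn: `O=c1o[cH:8][cH:3][cH:5][c:6]1C(F)(F)F.[CH:1]#[CH:2]>>O=C1O[C@H:8]2[CH:3]=[CH:5][C@:6]1(C(F)(F)F)[CH:1]=[CH:2]2`. The step drawn here, read from left to right, is a Diels-Alder reaction of a 2-pyrone with an alkyne. Two bonds form, C6-C1 and C8-C2, and no pair of bonded atoms is parted. The reactant side holds two molecules. One is the pyrone, a six-membered ring of five carbons and one oxygen that carries an exocyclic carbonyl group. The other is acetylene, whose carbons C1 and C2 share a triple bond and each bear one hydrogen. The pyrone is drawn here with alternating bonds, a double bond C3-C8 and a double bond C6-C5 on either side of the single bond C5-C3. C3-C8 drops to a single bond. C6-C5 drops to a single bond. C5-C3 rises to a double bond. C1-C2 drops to a double bond. The trifluoromethyl group sits on C6, whose ring neighbour on the other side is the carbonyl carbon. C8 bears one hydrogen and the ring oxygen. The product side holds one molecule, a bridged bicyclic lactone. C6 and C8 are its bridgeheads, and three bridges of two atoms each link them. Both bridgeheads are drawn as stereocentres with a defined configuration. In this class two molecules become one; both reaction energies are differences between the separate, relaxed molecules of the two sides, product side less reactant side; geometries, harmonic frequencies and energies are all computed at B3LYP-D3(BJ)/def2-SVP in the gas phase. A correction of +4.6 kcal/mol leads from this step's reaction energy of -38.8 kcal/mol in electronic energy to -34.2 kcal/mol with zero-point energy. The correction is a change in zero-point energy, the energy that every vibration keeps even at absolute zero: one molecule made from two has more vibrations than the two had together. For the 22,029 computed steps of whatever class in which two molecules become one, the largest with 28 non-hydrogen atoms, the corrections have their median at +4.5 kcal/mol; +3.4 kcal/mol to +5.6 kcal/mol holds four in five; for a similar step of a class not counted here: add 4.5 kcal/mol to its electronic reaction energy; margin 1.1 kcal/mol. That margin comes from the classes counted, most of them cycloadditions, and holds less often outside them. Counting this class alone, 389 steps give a median correction of +4.1 kcal/mol, four in five between +3.7 kcal/mol and +4.6 kcal/mol; this step lies at the upper end of that range. To estimate the reaction energy with zero-point energy of a further step of this class, add 4.1 kcal/mol to its electronic reaction energy and allow 0.5 kcal/mol (how far that range reaches from its median); the two margins come from how far the corrections scatter; the error of the level itself is in neither. On this step, by the count of molecules alone, -38.8 kcal/mol plus 4.5 kcal/mol gives -34.3 kcal/mol, 0.1 kcal/mol from the computed -34.2 kcal/mol: inside the count's margin of 1.1 kcal/mol. By the class's rule the estimate is -38.8 kcal/mol plus 4.1 kcal/mol, or -34.7 kcal/mol: a gap of 0.5 kcal/mol to the computed -34.2 kcal/mol, inside that rule's margin of 0.5 kcal/mol; of the two the rule by the count of molecules lands nearer.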